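The pyrone `O=c1o[cH:1][cH:7][cH:9][cH:5]1` is a six-membered ring that holds an oxygen atom and a carbonyl group. C1 is bonded to the ring oxygen, and C5 is bonded to the carbonyl carbon. C7 and C9 are the two ring carbons between C1 and C5, and each of the four carries a hydrogen. On the alkyne `CS[C:2]#[CH:6]`, C2 carries the methylthio group and C6 carries a hydrogen. The sulfur of that group is bonded directly to C2, and a methyl group sits on the sulfur. C6-C2 is a triple bond in the alkyne. The step as drawn is `O=c1o[cH:1][cH:7][cH:9][cH:5]1.CS[C:2]#[CH:6]>>CS[C:2]1=[CH:6][C@H:5]2C(=O)O[C@@H:1]1[CH:7]=[CH:9]2`. As drawn, from left to right, this step is a Diels-Alder reaction of a 2-pyrone with an alkyne.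

C5-C6 and C1-C2 are the two new bonds, each linking a ring carbon of the pyrone to an alkyne carbon. C7 and C9 take part in neither of them. In the drawn product, C5-C9 and C7-C1 are single bonds, and C9-C7 and C6-C2 are double bonds. The carbonyl carbon stays bonded to C5 and the ring oxygen stays bonded to C1, so the ester group remains whole and forms a bridge between C5 and C1. The methylthio group stays on C2 and the hydrogen stays on C6. C5 and C1 are both stereocentres in the drawn product.

Unless something else is named, an energy here is an electronic energy at B3LYP-D3(BJ)/def2-SVP in the gas phase, and a barrier is counted from the complex of the two partners. By bond order is meant the Wiberg bond order in the IAO basis. The pairs to look at are C5 with C6 and C1 with C2: at 5% of the stretch of the path in which the bonds change the electronic energy at B3LYP-D3(BJ)/def2-SVP in the gas phase is 13.3 kcal/mol above the complex of the two partners, with C5-C6 at 2.58 Å (bond order 0.07), C1-C2 at 2.65 Å (0.06). Where does the transition state lie? The transition state comes at 41% of the stretch of the path in which the bonds change. How far have the two forming bonds come at that point? The two forming bonds have made 33% of their change in bond order at the transition state, on average: by that measure (under 40% early, over 60% late) it is early; where it lies on the way, in per cent of the stretch, is another measure. How high is the barrier? The calculation finds a barrier of 23.0 kcal/mol in electronic energy above the complex of the two partners at B3LYP-D3(BJ)/def2-SVP in the gas phase. Beside it stands a barrier of 25.7 kcal/mol in electronic energy above the complex of the two partners at ωB97M-V/def2-TZVP//B3LYP-D3(BJ)/def2-SVP in the gas phase.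

Do C5-C6 and C1-C2 change together or one after the other? Along the path C5-C6 and C1-C2 change together. The path runs in one stage. C5-C6 reaches half of its change at 52% of the stretch of the path in which the bonds change, and C1-C2 reaches half of its change at 54% of that stretch. C5-C6 and C1-C2 are again the bonds to look at: at 73% of the stretch of the path in which the bonds change the electronic energy at B3LYP-D3(BJ)/def2-SVP in the gas phase is 4.9 kcal/mol above the complex of the two partners, with C5-C6 at 1.87 Å (bond order 0.76), C1-C2 at 1.92 Å (0.73). At 73% of that stretch the path is not yet at its end: the energy there lies 37.8 kcal/mol above the minimum at the product end of the path. The calculation gives a reaction energy of -32.9 kcal/mol in electronic energy between the minima at the two ends of the path at B3LYP-D3(BJ)/def2-SVP in the gas phase.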